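Question: for the ring closure `C[C:1]#[N:2].[H]/[N:9]=[N:8]/[C-:6]=[NH2+]>>C[c:1]1[n:2][nH:9][n:8][c:6]1N`, how high is the barrier, and how does that number depend on the level at which the energy is evaluated?

Answer. Start with the structures as drawn. In `C[C:1]#[N:2]` the reacting atoms are the two ends of a triple bond: C1 carries a methyl group, and N2 is the terminal nitrogen with nothing else attached. In `[H]/[N:9]=[N:8]/[C-:6]=[NH2+]` three reacting atoms stand in a chain. C6 bears a formal negative charge and is joined by a double bond to a positively charged amino nitrogen outside the chain. N8 sits in the middle, and N9 at the other end carries one hydrogen. The product `C[c:1]1[n:2][nH:9][n:8][c:6]1N` is a five-membered ring in which the methyl group is still on C1, the amino group on C6 and the hydrogen on N9.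

Two bonds are needed to get there. C6-C1 forms between the two carbon atoms, and N9-N2 forms between the two terminal nitrogen atoms. At the saddle point the reacting atoms C1, N2, N9, N8 and C6 make up a ring of five atoms.

The saddle point and the minima on both sides were optimised at B3LYP-D3(BJ)/def2-SVP, in the gas phase; every other level is a single point on those geometries. As a convention, energies are given in electronic energy at B3LYP-D3(BJ)/def2-SVP in the gas phase, unless something else is named, and a barrier is counted from the separated molecules.

What does the climb cost at the geometry's own level? The optimised structures yield a barrier in electronic energy above the separated molecules at B3LYP-D3(BJ)/def2-SVP in the gas phase that comes to 9.2 kcal/mol.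

What does the dispersion term contribute to that number? Evaluating the energies with the term left out leads to a barrier in electronic energy above the separated molecules at B3LYP/def2-SVP//B3LYP-D3(BJ)/def2-SVP in the gas phase that comes to 14.0 kcal/mol. Stated as a shift, at B3LYP-D3(BJ)/def2-SVP, in electronic energy, the D3(BJ) dispersion term lowers the barrier, counted from the separated molecules, by 4.9 kcal/mol.

What do the two levels with the other basis set give? One of them returns a barrier in electronic energy above the separated molecules at M06-2X/def2-TZVP//B3LYP-D3(BJ)/def2-SVP in the gas phase that comes to 14.8 kcal/mol. Against the geometry's own level, going from B3LYP-D3(BJ)/def2-SVP to M06-2X/def2-TZVP//B3LYP-D3(BJ)/def2-SVP, in electronic energy in the gas phase, raises the barrier, counted from the separated molecules, by 5.7 kcal/mol. The remaining level has a barrier in electronic energy above the separated molecules at ωB97M-V/def2-TZVP//B3LYP-D3(BJ)/def2-SVP in the gas phase that comes to 13.0 kcal/mol. Here, going from B3LYP-D3(BJ)/def2-SVP to ωB97M-V/def2-TZVP//B3LYP-D3(BJ)/def2-SVP, in electronic energy in the gas phase, raises the barrier, counted from the separated molecules, by 3.9 kcal/mol.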